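The forecaster thought first of a methoxy group that would have to hop from one end of a three-carbon unit to the other. The structures say as much on their own. The reactant is `C[C:3]#[C:8][CH2:9][O:4]C` and the product is `C[C:3](=[C:8]=[CH2:9])[O:4]C`. In the reactant O4 is bonded to the methylene carbon C9, and C3 carries a methyl group and a triple bond to C8. In the product O4 is bonded to C3. Two bonds are traded: O4-C3 forms and O4-C9 breaks. The reacting atoms O4, C3, C8 and C9 make a ring of four at the transition state, and the product side is one molecule.

The forecaster reasoned that the oxygen would have to bridge both outer carbons of the three-carbon unit at once. It reasoned that this unit would be close to linear in the reactant, so that its outer carbons should lie too far apart for the oxygen to reach both in comfort. The carbon chain was expected to bend, and both partial bonds to oxygen were expected to be stretched well beyond ordinary single bonds. The forecaster argued that this distortion should be costly, and that an orbital mismatch in a shift of this type would add to the cost. It reasoned that some charge separation at the transition state would find nothing in the gas phase to ease it. From these points the forecaster concluded that the barrier should stand well above what ordinary pericyclic steps need.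

On the look of the transition state, the forecaster judged that reactant and product should lie close in energy. It inferred that the oxygen would then be bound about equally to the two carbons, and that the transition state should be central. The breaking bond to C9 was expected to be slightly longer than the forming bond to C3, since the forecaster thought that the new bond would draw on the richer pi system of the alkyne carbon.

Bond orders (Wiberg, IAO basis) and IAO charges are ours, at B3LYP-D3(BJ)/def2-SVP on the geometries of the data set of Grambow, Pattanaik and Green, as is any energy named at that level. The saddle point and the energies at B97-D3/def2-mSVP are that set's own: electronic energies in the gas phase, each side as the set optimised it. The set checked that the motion of the imaginary mode fits the bonds that change, and it reports no path followed down from the saddle point.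

The question of geometry comes before the energies. In the reactant the calculation gives an O4-C9 distance of 1.43 Å in the reactant, and the new bond shows an O4-C3 distance of 1.39 Å in the product. At the four-membered ring the calculation gives O4-C3 at 1.75 Å and O4-C9 at 1.85 Å at the transition state. The bond orders put figures on the bridging oxygen: the calculation gives a bond order of 0.57 for O4-C3 and a bond order of 0.53 for O4-C9. As shares of the whole change, O4-C3 has made 56% of its change in bond order, and O4-C9 has made 47% of its change in bond order. The carbon chain shows a bond order of 2.04 for C8-C3 and a bond order of 1.31 for C9-C8. On the matter of charge separation, the calculation gives a charge of -0.38 e on O4 in the reactant and a charge of -0.38 e on O4 at the transition state. For the carbon that receives the oxygen it gives a charge of -0.04 e on C3 in the reactant and a charge of 0.13 e on C3 at the transition state.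

Now the energies. For the climb the calculation gives a barrier of 59.5 kcal/mol above the reactant. The two sides are separated by a -2.5 kcal/mol reaction energy. The way back has a reverse barrier of 62.0 kcal/mol above the product.

That leaves the verdicts, item by item. On the new bond: the blind forecast of 2.05 Å for O4-C3 at the transition state is 0.30 Å longer than the calculated value. On the bond that is given up: the forecast of 2.12 Å for O4-C9 is 0.27 Å longer than the calculated value. On the place of the transition state between the two sides: the blind forecast that the transition state would be central holds: this is a central transition state. On the height of the climb: the blind forecast of 62.0 kcal/mol for the barrier lies 2.5 kcal/mol over the calculated value.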